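`CC/[CH:7]=[N+:9](/C)[O-:1].C[C:3]#[C:4]C(F)(F)F`

The ring in which the bonds change has five atoms, O1, N9, C7, C4 and C3, and two molecules contribute them in `CC/[CH:7]=[N+:9](/C)[O-:1].C[C:3]#[C:4]C(F)(F)F>>CC[C@@H:7]1[N:9](C)[O:1][C:3](C)=[C:4]1C(F)(F)F`. One molecule is a nitrone. In it, C7 carries a hydrogen and an ethyl group and is double-bonded to N9, which carries a methyl group and a formal positive charge; O1, singly bonded to N9, carries the formal negative charge. The other molecule is an alkyne whose triple bond joins C3 and C4, with a methyl group on C3 and a trifluoromethyl group on C4. The new bond C7-C4 forms between the ethyl-bearing carbon of the nitrone and the trifluoromethyl-bearing carbon of the alkyne, and the new bond O1-C3 forms between the nitrone oxygen and the methyl-bearing carbon. In the same step, C7-N9 drops to a single bond, C4-C3 goes from a triple to a double bond, and the formal charges on N9 and O1 disappear. The product has a new five-membered ring, in which C7 is a stereocentre, drawn in one configuration, and O1 now bears C3. 57 reactions that we have computed ourselves make up a card (the numbers of one class's reactions, counted together) of this reaction's class: each is, as drawn, a 1,3-dipolar cycloaddition of a nitrone to an alkyne; all of them pair a nitrone with a disubstituted alkyne. Measured from the separated molecules, every barrier here is an electronic energy at ωB97M-V/def2-TZVP//B3LYP-D3(BJ)/def2-SVP in the gas phase. With 12.0 kcal/mol as their median, eight of ten of the card's barriers fall between 6.5 kcal/mol and 14.5 kcal/mol. Estimating each member by the median of all the others gives a mean absolute error of 2.3 kcal/mol, and 61% of the members come out within two kcal/mol. Without this reaction in the count the card's median, its estimate, is 12.0 kcal/mol. Computed, this reaction's barrier comes to 8.1 kcal/mol. This barrier lies inside the span in which eight of ten of the card's barriers lie. Estimate and calculation lie 3.9 kcal/mol apart, the estimate too high; on the mean the card errs by 2.3 kcal/mol, so this miss is the larger. At the saddle point, for C7-C4 eight of ten of the card's reactions have 2.07 Å to 2.28 Å, the card estimates 2.20 Å, and the calculation gives 2.23 Å; for O1-C3 eight of ten of the card's reactions have 2.02 Å to 2.32 Å, the card estimates 2.12 Å, and the calculation gives 2.12 Å.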